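Start with what is drawn. The first partner is the cyclic nitrone `C1C[N+:8]([O-:9])=[CH:3]C1`: a five-membered ring in which N8 holds O9 and stands double-bonded to C3. C3 carries one hydrogen and a ring methylene. N8 bears the formal plus, and O9 bears the formal minus. The second partner is the alkyne `N#CC[C:4]#[CH:1]`. C1 carries a hydrogen, and C4 carries a methylene that ends in the cyano group.

Which ends can meet? O9 can reach either alkyne carbon, and C3 then takes the other one. On the path called substituted carbon at oxygen, O9-C4 forms and C3-C1 forms: `C1C[N+:8]([O-:9])=[CH:3]C1.N#CC[C:4]#[CH:1]>>N#CC[C:4]1=[CH:1][C@H:3]2CCC[N:8]2[O:9]1`. On the path called substituted carbon at carbon, O9-C1 forms and C3-C4 forms: `C1C[N+:8]([O-:9])=[CH:3]C1.N#CC[C:4]#[CH:1]>>N#CC[C:4]1=[CH:1][O:9][N:8]2CCC[C@@H:3]21`. Two bonds form on each path, and on each C3-N8 drops to a single bond and C1-C4 drops from a triple to a double bond.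

What would you expect from the drawings alone? The forecaster reasoned that the saturated carbon would insulate the cyano group from the triple bond. It thought that the alkyne would behave close to an ordinary monosubstituted one. It reasoned that polarization and the space at each end should decide the pairing. The forecaster pictured oxygen as the nucleophilic end of the dipole and C3 as the electrophilic end. It judged that C4 would pair best with that oxygen. The forecaster expected that C1 would be the nucleophilic alkyne end and would bond to C3. It argued that this pairing would keep the cyanomethyl group away from the ring carbon. It reasoned that the rival pairing would put that group next to the ring carbon and the oxygen on the terminal carbon, against the natural polarization. The forecaster thought that the inductive pull of the cyano group would narrow the difference. The forecaster expected that the substituted carbon at oxygen path would have the lower barrier. It guessed a size for that gap as well.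

What follows is electronic energy at ωB97M-V/def2-TZVP on geometries from B3LYP-D3(BJ)/def2-SVP in the gas phase, with each barrier counted from the separated molecules, wherever nothing else is named. Concerning the two barriers, the blind forecast that the substituted carbon at oxygen path would have the lower barrier holds: the barrier in electronic energy above the separated molecules at ωB97M-V/def2-TZVP//B3LYP-D3(BJ)/def2-SVP in the gas phase on the substituted carbon at carbon path, 11.0 kcal/mol, is higher than that on the substituted carbon at oxygen path, 8.7 kcal/mol. The blind forecast of 1.5 kcal/mol for the gap by which the substituted carbon at oxygen path would lie below the other, both barriers taken in electronic energy above the separated molecules at ωB97M-V/def2-TZVP//B3LYP-D3(BJ)/def2-SVP in the gas phase, came out 0.8 kcal/mol too small, which counts as a hit.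

Now walk to the transition states. At each one the reacting atoms form a ring of five atoms. By bond order is meant the Wiberg bond order in the IAO basis, by charge the IAO charge, at B3LYP-D3(BJ)/def2-SVP. How long are the two forming bonds? The optimised structure has C3-C1 at 2.20 Å and O9-C4 at 2.07 Å at the transition state of the substituted carbon at oxygen path. The other saddle point has C3-C4 at 2.25 Å and O9-C1 at 2.02 Å at the transition state of the substituted carbon at carbon path, and at the transition state of the substituted carbon at carbon path, C3-C4 and O9-C1 are about equally far along. Where do these saddle points stand on their paths? The transition state is early in both paths.

Now set the two paths side by side. In the calculation, the substituted carbon at oxygen path is favoured over the substituted carbon at carbon path, of the paths computed. The barrier in electronic energy above the separated molecules at ωB97M-V/def2-TZVP//B3LYP-D3(BJ)/def2-SVP in the gas phase of the substituted carbon at oxygen path lies 2.3 kcal/mol below that of the substituted carbon at carbon path.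

What differs between the two transition states? Take the charges, atom by atom, beginning with the nitrone. The charge on C3 at the transition state of the substituted carbon at carbon path, -0.04 e, and that at the transition state of the substituted carbon at oxygen path, -0.03 e, are about the same. The charge on O9 at the transition state of the substituted carbon at carbon path, -0.40 e, is more positive than that at the transition state of the substituted carbon at oxygen path, -0.43 e. The alkyne carbons come next. One saddle point carries a charge of -0.28 e on C1 at the transition state of the substituted carbon at oxygen path and a charge of 0.03 e on C4. The other carries a charge of -0.13 e on C4 at the transition state of the substituted carbon at carbon path and a charge of -0.13 e on C1.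

And the products? The reaction energy in electronic energy between the separate, relaxed molecules of the two sides at ωB97M-V/def2-TZVP//B3LYP-D3(BJ)/def2-SVP in the gas phase on the substituted carbon at carbon path, -52.4 kcal/mol, is higher than that on the substituted carbon at oxygen path, -54.5 kcal/mol. What of the level used for the geometries? The barrier in electronic energy above the separated molecules at B3LYP-D3(BJ)/def2-SVP in the gas phase on the substituted carbon at oxygen path, 4.3 kcal/mol, is lower than that on the substituted carbon at carbon path, 5.9 kcal/mol.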